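I start with the drawing, and I read the step as it stands: `C[C:7]([CH:1]=[CH2:2])=[CH2:3].CN(C)C(=O)[C:9]#[CH:8]>>CN(C)C(=O)[C:9]1=[CH:8][CH2:3][C:7](C)=[CH:1][CH2:2]1`

On the left, C7 carries a methyl group and is bonded to both C1 and C3. C1 bears one hydrogen and is joined to the methylene end C2. C3 is the other methylene end. In the alkyne, C9 carries the dimethylamide group through its carbonyl carbon, and C8 bears one hydrogen.

Now I count the changes. Two bonds form: C2-C9 and C3-C8. C1-C7 rises to a double bond. C2-C1 drops to a single bond. C7-C3 drops to a single bond. C9-C8 is triple on the left and double on the right. The product is a ring of six carbons, with the methyl group still on C7 and the dimethylamide group still on C9.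

As drawn, from left to right, this step is a Diels-Alder reaction with an alkyne as the dienophile. Turning an acyl group about its bond to the alkyne carbon can give more than one saddle point, and only one of them is given here, so its barrier is not shown to be the lowest; a check of eight reactions of amide, aldehyde, trifluoromethyl ketone and diester alkynes (b3lyp-d3bj with def2-svp, up to five starts each) found two to four, the two lowest about the same in height on six, close on two.

The saddle point and the minima on both sides were optimised at B3LYP-D3(BJ)/def2-SVP. Every other level here is a single point on those structures. The setting, unless another is named: electronic energy, B3LYP-D3(BJ)/def2-SVP, the gas phase, with a barrier measured from the separated molecules.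

I have three questions. What does each change of level do to the barrier? How high is the barrier at each level? And what energy separates the two ends of the step?

I take the change of basis set first: from B3LYP-D3(BJ)/def2-SVP to B3LYP-D3(BJ)/6-31G(d)//B3LYP-D3(BJ)/def2-SVP the barrier, counted from the separated molecules, moves by 0.9 kcal/mol: the two values count as about the same; both barriers are in electronic energy in the gas phase. The remaining single point comes next: from B3LYP-D3(BJ)/def2-SVP to B3LYP/6-31G(d)//B3LYP-D3(BJ)/def2-SVP the barrier, counted from the separated molecules, rises by 7.7 kcal/mol; both barriers are in electronic energy in the gas phase.

Now for the barriers themselves. On the optimised structures, the calculation finds a 13.4 kcal/mol barrier at B3LYP-D3(BJ)/def2-SVP in the gas phase, in electronic energy, above the separated molecules. The first single point comes out with a 12.5 kcal/mol barrier at B3LYP-D3(BJ)/6-31G(d)//B3LYP-D3(BJ)/def2-SVP in the gas phase, in electronic energy, above the separated molecules. The second single point carries a 21.1 kcal/mol barrier at B3LYP/6-31G(d)//B3LYP-D3(BJ)/def2-SVP in the gas phase, in electronic energy, above the separated molecules.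

That leaves the two ends of the step, taken in the same sequence. I begin with a reaction energy of -67.6 kcal/mol at B3LYP-D3(BJ)/def2-SVP in the gas phase, in electronic energy, between the separate, relaxed molecules of the two sides. The first single point has a reaction energy of -67.8 kcal/mol at B3LYP-D3(BJ)/6-31G(d)//B3LYP-D3(BJ)/def2-SVP in the gas phase, in electronic energy, between the separate, relaxed molecules of the two sides. The second single point has a reaction energy of -60.6 kcal/mol at B3LYP/6-31G(d)//B3LYP-D3(BJ)/def2-SVP in the gas phase, in electronic energy, between the separate, relaxed molecules of the two sides.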